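I start with what is drawn. One partner is `[CH:1]#[N+:5][O-:3]`: three heavy atoms in a row, C1 bearing a hydrogen, N5 with a formal positive charge in the middle, O3 with a formal negative charge at the end. The other partner is `COC(=O)[C:7](OC(C)=O)=[CH2:4]`. Its alkene has two unlike ends. C4 is a plain methylene end. C7 carries two groups, a methyl ester and an acetoxy group bound through oxygen.

The product is `COC(=O)[C@@:7]1(OC(C)=O)[O:3][N:5]=[CH:1][CH2:4]1`. I read the ring atom by atom: C7, O3, N5, C1, C4, and back to C7. That is a ring of five atoms as drawn. C7 still holds its ester and its acetoxy group, and it is now a stereocentre with four different neighbours.

Now I list the bonds. C1-C4 forms. O3-C7 forms. Those are the two new bonds, one at each end of the three-atom partner. C1-N5 is drawn triple at the start and double in the product. C4-C7 drops to a single bond. The formal charges on N5 and O3 are gone in the product.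

The two new bonds are of different kinds, one between two carbons, one between oxygen and a carbon that bears two substituents. That leaves me with open questions. Where do the atoms stand near the reactant end of the path? How high is the barrier? Where on the path is the transition state? Do the two new bonds close side by side, or one after the other?

I need conventions before any number. For the energies, the level is B3LYP-D3(BJ)/def2-SVP in the gas phase and the energies are given in electronic energy, unless something else is named; a barrier is counted from the complex of the two partners. For the bonds, the bond orders are of Wiberg's kind, in the IAO basis.

I go to the reactant end and look at the two gaps that must close, from C1 to C4 and from O3 to C7. In the calculation, at 2% of the stretch of the path in which the bonds change the electronic energy at B3LYP-D3(BJ)/def2-SVP in the gas phase is 7.5 kcal/mol above the complex of the two partners, with C1-C4 at 2.51 Å (bond order 0.08), O3-C7 at 2.65 Å (0.04).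

Next I want the top of the path. The five reacting atoms make a ring there, with the carbonyl group of the methyl ester s-cis to the reacting C4-C7 double bond. As for its position, the transition state lies at 25% of the stretch of the path in which the bonds change. The computed path has a barrier in electronic energy above the complex of the two partners at B3LYP-D3(BJ)/def2-SVP in the gas phase that comes to 12.5 kcal/mol. A single-point energy on the same geometry yields a barrier in electronic energy above the complex of the two partners at ωB97M-V/def2-TZVP//B3LYP-D3(BJ)/def2-SVP in the gas phase that comes to 16.3 kcal/mol.

Then the question of sequence. I look at each new bond in turn and ask where it reaches its midpoint. For the carbon-carbon bond, C1-C4 is half changed at 35% of the stretch of the path in which the bonds change. For the bond to oxygen, O3-C7 is half changed at 64% of that stretch. On the sequence as a whole, along the path O3-C7 lags behind C1-C4.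

Is there a resting point between the two closures? On that, the path runs in one stage.

What remains is the product end. I look again at the same two distances, now inside the ring, and at the energy relative to where I began. There, at 98% of the stretch of the path in which the bonds change the electronic energy at B3LYP-D3(BJ)/def2-SVP in the gas phase is 32.1 kcal/mol below the complex of the two partners, with C1-C4 at 1.51 Å (bond order 1.00), O3-C7 at 1.56 Å (0.84).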